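`Brc1ccc([SiH2:2][CH2:4][C:1]#[N:5])cc1`

Si2 carries two hydrogens and a bromophenyl ring, with the bromine para to silicon, and it is bonded to C4, a methylene carbon. Next to C4 sits C1, the nitrile carbon, triple-bonded to N5. Drawn out, the step is `Brc1ccc([SiH2:2][CH2:4][C:1]#[N:5])cc1>>Brc1ccc([SiH2:2][N:5]=[C:1]=[CH2:4])cc1`. The step drawn here, read from left to right, is a 1,3 shift of silicon from carbon to nitrogen in alpha-silyl nitriles. Si2-N5 forms and Si2-C4 breaks. C4-C1 rises to a double bond, and C1-N5 drops to a double bond.

From these structures the forecaster reasoned that silicon would tolerate being five-coordinate on its way across. The forecaster expected the nitrile unit to resist, since its nitrogen lone pair should be poorly aligned until the chain bends. The aryl group should make silicon more electrophilic and should trim the barrier slightly. For the energy of the product, the forecaster reasoned that the new silicon-nitrogen bond should be stronger than the silicon-carbon bond it replaces. It expected the nitrile triple bond to be more stable than the cumulated unit. The forecaster concluded that the product should lie above the reactant.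

How high is the climb? The level is ωB97M-V/def2-TZVP//B3LYP-D3(BJ)/def2-SVP in the gas phase, the energies are given in electronic energy and a barrier is counted from the reactant at its lowest located minimum, unless something else is named. The step needs a barrier that comes to 51.3 kcal/mol above the reactant at its lowest located minimum, in electronic energy at ωB97M-V/def2-TZVP//B3LYP-D3(BJ)/def2-SVP in the gas phase. The blind forecast of 36.0 kcal/mol for the barrier in electronic energy above the reactant at its lowest located minimum at ωB97M-V/def2-TZVP//B3LYP-D3(BJ)/def2-SVP in the gas phase proved 15.3 kcal/mol too low.

That was the bare electronic energy, so now I go through the other kinds, one at a time. Next in line comes a barrier that comes to 50.0 kcal/mol above the reactant at its lowest located minimum, in electronic energy with zero-point energy at ωB97M-V/def2-TZVP//B3LYP-D3(BJ)/def2-SVP in the gas phase. Then I note down a barrier that comes to 49.7 kcal/mol above the reactant at its lowest located minimum, in enthalpy at ωB97M-V/def2-TZVP//B3LYP-D3(BJ)/def2-SVP in the gas phase. The free energy of activation is the difference in Gibbs energy between the saddle point and the reactant. For that quantity I write down a barrier that comes to 50.6 kcal/mol above the reactant at its lowest located minimum, in free energy (harmonic, 1 atm) at ωB97M-V/def2-TZVP//B3LYP-D3(BJ)/def2-SVP in the gas phase. The low-mode treatment gives a barrier that comes to 50.5 kcal/mol above the reactant at its lowest located minimum, in free energy (low modes after Grimme, 1 atm) at ωB97M-V/def2-TZVP//B3LYP-D3(BJ)/def2-SVP in the gas phase. Switching the standard state brings a barrier that comes to 50.6 kcal/mol above the reactant at its lowest located minimum, in free energy (harmonic, 1 M) at ωB97M-V/def2-TZVP//B3LYP-D3(BJ)/def2-SVP in the gas phase. The same switch with the low modes gives a barrier that comes to 50.5 kcal/mol above the reactant at its lowest located minimum, in free energy (low modes after Grimme, 1 M) at ωB97M-V/def2-TZVP//B3LYP-D3(BJ)/def2-SVP in the gas phase.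

Now I hold the geometries fixed and change the method. One set of structures, the saddle point and the minima on both sides as optimised at B3LYP-D3(BJ)/def2-SVP, gives a barrier in electronic energy above the reactant at its lowest located minimum in the gas phase of 54.5 kcal/mol at B3LYP-D3(BJ)/def2-SVP, 53.7 kcal/mol at B3LYP/6-31G(d), 52.4 kcal/mol at M06-2X/6-31G(d) and 51.3 kcal/mol at ωB97M-V/def2-TZVP. Two shifts go in my notes beside that list. Set against B3LYP-D3(BJ)/def2-SVP, B3LYP/6-31G(d)//B3LYP-D3(BJ)/def2-SVP moves the barrier, counted from the reactant at its lowest located minimum, by 0.8 kcal/mol: the two values count as about the same; both barriers are in electronic energy in the gas phase. Set against B3LYP-D3(BJ)/def2-SVP, M06-2X/6-31G(d)//B3LYP-D3(BJ)/def2-SVP lowers the barrier, counted from the reactant at its lowest located minimum, by 2.1 kcal/mol; both barriers are in electronic energy in the gas phase.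

Solvent comes last, with two continuum models for each of two media. Going from the gas phase to a conductor-like polarizable continuum model of toluene at B3LYP-D3(BJ)/def2-SVP, in electronic energy, raises the barrier, counted from the reactant at its lowest located minimum, by 1.2 kcal/mol. Going from the gas phase to the SMD (solvation model based on density) continuum model of toluene at B3LYP-D3(BJ)/def2-SVP, in electronic energy, raises the barrier, counted from the reactant at its lowest located minimum, by 1.1 kcal/mol. Going from the gas phase to a conductor-like polarizable continuum model of acetonitrile at B3LYP-D3(BJ)/def2-SVP, in electronic energy, raises the barrier, counted from the reactant at its lowest located minimum, by 2.1 kcal/mol. Going from the gas phase to the SMD (solvation model based on density) continuum model of acetonitrile at B3LYP-D3(BJ)/def2-SVP, in electronic energy, raises the barrier, counted from the reactant at its lowest located minimum, by 2.3 kcal/mol.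

Last, where the step leads. The path ends on a reaction energy that comes to 9.2 kcal/mol between the minima at the two ends of the path, in electronic energy at ωB97M-V/def2-TZVP//B3LYP-D3(BJ)/def2-SVP in the gas phase. The path also shows a reaction energy that comes to 7.8 kcal/mol between the minima at the two ends of the path, in electronic energy at B3LYP-D3(BJ)/def2-SVP in the gas phase. The step carries a reaction energy that comes to 10.2 kcal/mol between the reactant and the product, each at its lowest located minimum, in electronic energy at ωB97M-V/def2-TZVP//B3LYP-D3(BJ)/def2-SVP in the gas phase. The blind forecast of 4.0 kcal/mol for the reaction energy in electronic energy between the reactant and the product, each at its lowest located minimum at ωB97M-V/def2-TZVP//B3LYP-D3(BJ)/def2-SVP in the gas phase proved 6.2 kcal/mol too low.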